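Which bonds change in this step, between which labelled atoms, and what does each reacting atom carry as drawn?

In `CN(C)c1ccc([C@@H:8]2[CH:3]=[CH:5][CH2:6]2)cc1>>CN(C)c1ccc(/[CH:8]=[CH:3]\[CH:5]=[CH2:6])cc1`, C8 carries one hydrogen and a benzene ring, and that benzene ring bears a dimethylamino group at the position para to its bond to C8. C3 and C5 carry one hydrogen each, and C6 carries two. The step drawn here, read from left to right, is an electrocyclic ring opening of a cyclobutene.

The reactant has a four-membered carbocycle made of C8, C3, C5 and C6. Within this ring, C3 and C5 share the one double bond, while C6 is a methylene carbon. C8 is a stereocentre, drawn with one defined configuration, and its four different partners are hydrogen, the benzene ring, C3 and C6. The single bond C8-C6 lies opposite C3-C5 and closes the ring.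

Four bonds change, and all of them lie within this ring. C8-C6 breaks, and the ring opens. C8-C3 rises to a double bond, C5-C6 rises to a double bond, and C3-C5 drops to a single bond. No connection forms between atoms that were unbonded in the reactant, and no bond to hydrogen changes. The benzene ring and its dimethylamino group are drawn the same on both sides, and reactant and product are isomers.

The product is an open-chain diene. C8 now bears the benzene ring and one hydrogen on a Z double bond to C3, with the benzene ring and C5 drawn on the same side, and C6 is now a methylene end.

Gas phase, electronic energies, barriers from the reactant at its lowest located minimum; the geometries come from B3LYP-D3(BJ)/def2-SVP. Between M06-2X/def2-TZVP and ωB97M-V/def2-TZVP this step's barrier moves by +0.8 kcal/mol: from 39.5 kcal/mol to 40.3 kcal/mol. Of its class 208 steps are computed alike: for them that move has a median of +0.3 kcal/mol, and eight of ten lie between 0.0 kcal/mol and +0.9 kcal/mol: this step lies inside that span. A small median move, +0.3 kcal/mol: on a next step of this class computed alike allow for 0.6 kcal/mol around the barrier at M06-2X/def2-TZVP with the median added: so near the sum came to the barrier at ωB97M-V/def2-TZVP in eight of ten or more of these steps. This step's own sum, 39.8 kcal/mol, misses its barrier at ωB97M-V/def2-TZVP by 0.5 kcal/mol: within the allowance.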